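What could the forecaster see, and what stayed hidden? It had the structures, the bonds that change, the level and the medium, and it saw no number of the calculation. You get the same view, so look at the step as drawn: `C[CH:7]([CH3:3])[S@+:6](C)[CH-:8]c1ccc(F)cc1>>C[CH:7]=[CH2:3].C[S:6][CH2:8]c1ccc(F)cc1`. Read the left side with me. S6 carries a positive formal charge and also bears a methyl group. C8, next to it, carries a negative formal charge and the fluorophenyl ring. C7 is the central carbon of the isopropyl group on sulfur, and C3 is one of its two methyl carbons, the one that holds H3. Now read across the arrow. H3-C8 forms, H3-C3 breaks and C7-S6 breaks, while C3-C7 rises to a double bond. C7 and C3 leave as the alkene, and S6 stays on C8 in the sulfide.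

As drawn, from left to right, this step is an alpha',beta elimination of a free sulfonium ylide over five centres, the ylide carbon taking the beta hydrogen, giving an alkene and a sulfide.

How high should the climb be? The forecaster reasoned that the fluorophenyl ring would spread the negative charge on C8 and make that carbon a weaker base. It reasoned that this would slow the proton abstraction. The forecaster expected a further penalty from a hydrogen transfer along a bent path. The forecaster argued that the step should be strongly exothermic, since a charge-separated ylide would give two neutral molecules. The forecaster concluded that these effects would balance at one definite barrier height.

And what should the saddle point look like? The forecaster reasoned that the carbon-hydrogen bond would still need substantial stretching before the new bond formed. It expected a central transition state, with H3-C3 somewhat shorter than H3-C8.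

Now for the calculation, and you need its terms: energies are given in electronic energy with zero-point energy at ωB97M-V/def2-TZVP//B3LYP-D3(BJ)/def2-SVP in the gas phase and a barrier is counted from the reactant at its lowest located minimum, unless something else is named. So how high is the climb? The calculation arrives at a barrier that comes to 19.1 kcal/mol in electronic energy with zero-point energy above the reactant at its lowest located minimum at ωB97M-V/def2-TZVP//B3LYP-D3(BJ)/def2-SVP in the gas phase. The blind forecast of 24.0 kcal/mol for the barrier in electronic energy with zero-point energy above the reactant at its lowest located minimum at ωB97M-V/def2-TZVP//B3LYP-D3(BJ)/def2-SVP in the gas phase proved 4.9 kcal/mol too high. For the whole step, the computed figure is a -24.4 kcal/mol reaction energy in electronic energy with zero-point energy between the separate, relaxed molecules of the two sides at ωB97M-V/def2-TZVP//B3LYP-D3(BJ)/def2-SVP in the gas phase.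

Next, the geometry. Where does H3 stand between its two carbons? Take the bond it leaves. You start from an H3-C3 distance of 1.10 Å at the reactant end of the path, and the optimised saddle point has an H3-C3 distance of 1.23 Å at the transition state. The forecast of 1.33 Å for H3-C3 proved 0.10 Å too long, which counts as a hit. Now take the bond it is heading for. The target is an H3-C8 distance of 1.10 Å at the product end of the path, and the saddle point has an H3-C8 distance of 1.66 Å at the transition state. The forecast of 1.42 Å for H3-C8 proved 0.24 Å too short. What about sulfur and its isopropyl carbon? That bond runs from a C7-S6 distance of 1.92 Å at the reactant end of the path to a C7-S6 distance of 2.47 Å at the transition state.

Lengths tell you only part of this, so let us turn to the electrons. For what comes now, bond orders are Wiberg bond orders in the IAO basis and charges are IAO charges, at B3LYP-D3(BJ)/def2-SVP. At the saddle point you find H3-C8 with a bond order of 0.27 at the transition state, H3-C3 with a bond order of 0.66 and C7-S6 with a bond order of 0.34. Beside them stands C3-C7 with a bond order of 1.27. And the charges? Sulfur starts with a charge of 0.72 e on S6 at the reactant end of the path and then carries a charge of 0.38 e on S6 at the transition state. The ylide carbon starts with a charge of -0.59 e on C8 at the reactant end of the path and then carries a charge of -0.42 e on C8 at the transition state.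

How far has each bond travelled by the saddle point? H3-C8 has covered 28% of the way to its product bond order, and H3-C3 has covered 30% of the way to its product bond order. Along the path H3-C3 and H3-C8 change together. C7-S6 has covered 55% of the way to its product bond order at the transition state. The three forming and breaking bonds have made 38% of their change in bond order on average. What does the route look like as a whole? The path has a single stage. And the saddle point itself? The blind forecast that the transition state would be central does not hold: this is an early transition state.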